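`C[C@@H:7]1[CH:9]=[C:4](c2ccccc2Cl)[CH2:5][C:1]1=[O:8]`

I have one ring and two ways out of it. Both paths start from the same five-membered ring ketone. In it, C1 carries the carbonyl oxygen O8, C7 carries the methyl group, C5 is the ring methylene, C9 and C4 share the ring double bond, and C4 carries the chlorophenyl group. The E-alkene path runs `C[C@@H:7]1[CH:9]=[C:4](c2ccccc2Cl)[CH2:5][C:1]1=[O:8]>>C/[CH:7]=[CH:9]/[C:4](c1ccccc1Cl)=[CH2:5].[C-:1]#[O+:8]`. The Z-alkene path runs `C[C@H:7]1[CH:9]=[C:4](c2ccccc2Cl)[CH2:5][C:1]1=[O:8]>>C/[CH:7]=[CH:9]\[C:4](c1ccccc1Cl)=[CH2:5].[C-:1]#[O+:8]`. The ketones drawn for the two paths are mirror images, and either enantiomer can take either path.

I read the bonds off these drawings. C7-C1 breaks. C5-C1 breaks. C1 and O8 leave as carbon monoxide. The ring is then open, and the four carbons C7, C9, C4 and C5 stay joined in a row. C7-C9 rises to a double bond, C4-C5 rises to a double bond, C1-O8 rises to a triple bond, and C9-C4 drops to a single bond. The methyl group stays on C7 and the chlorophenyl group stays on C4. That list stands for both paths.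

The bond list cannot tell the paths apart. The name of the new alkene does. On the E-alkene path, the methyl group and C4 end up on opposite sides of C7-C9. On the Z-alkene path, they end up on the same side.

Two measures come into play at the saddle points, and I fix them now. By bond order is meant the Wiberg bond order in the IAO basis, by charge the IAO charge, at B3LYP-D3(BJ)/def2-SVP. Then I write down what is open. How far along is each transition state? Do the two breaking bonds keep pace with each other? How high is each barrier, and what gap lies between them? I hold no answer yet, and I take the questions one at a time.

I begin with the two saddle points side by side. Where do they stand on the way from ketone to products? The transition state is central in both paths. What about the breaking bonds and the three carbons that carry them? The two paths are about the same in the mean share of their change in bond order that the two breaking bonds have made, the charge on C7, the charge on C5 and the charge on C1, all at the transition state. I leave that as it stands and move to the heights.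

Energies enter here. What follows is electronic energy at ωB97M-V/def2-TZVP on geometries from B3LYP-D3(BJ)/def2-SVP in the gas phase wherever nothing else is named, with each barrier counted from the reactant at its lowest located minimum. Now I set the two paths against each other. Going from the Z-alkene path to the E-alkene path lowers the barrier in electronic energy above the reactant at its lowest located minimum at ωB97M-V/def2-TZVP//B3LYP-D3(BJ)/def2-SVP in the gas phase by 5.3 kcal/mol, from 59.8 kcal/mol to 54.5 kcal/mol. For the fork I opened with, the E-alkene path is favoured over the Z-alkene path, of the paths computed.

What sets the two saddle points apart? I look at how evenly the two breaking bonds move on each path. The synchronicity at the E-alkene transition state, 0.92, is smaller than that at the Z-alkene transition state, 1.00. I turn to the Z-alkene path and name its two bonds. At the Z-alkene transition state, C5-C1 and C7-C1 are about equally far along.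

Now the products. The two dienes differ in their arrangement at C7-C9, and carbon monoxide leaves on both paths. How do the two sides of each reaction compare? The reaction energy in electronic energy between the separate, relaxed molecules of the two sides at ωB97M-V/def2-TZVP//B3LYP-D3(BJ)/def2-SVP in the gas phase on the Z-alkene path, 26.2 kcal/mol, is higher than that on the E-alkene path, 23.5 kcal/mol.

One pair of barriers remains, from the method that made the geometries. The barrier in electronic energy above the reactant at its lowest located minimum at B3LYP-D3(BJ)/def2-SVP in the gas phase on the E-alkene path, 52.1 kcal/mol, is lower than that on the Z-alkene path, 57.2 kcal/mol.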